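`C[c:8]1[cH:3][cH:5]c(=O)o[cH:1]1.C1CC1[C:2]#[CH:6]`

You have two bonds to make in this reaction, C5-C2 and C1-C6: `C[c:8]1[cH:3][cH:5]c(=O)o[cH:1]1.C1CC1[C:2]#[CH:6]>>C[C:8]1=[CH:3][C@@H:5]2C(=O)O[C@H:1]1[CH:6]=[C:2]2C1CC1`. As drawn, from left to right, this step is a Diels-Alder reaction of a 2-pyrone with an alkyne.

Read the left side with me. In `C[c:8]1[cH:3][cH:5]c(=O)o[cH:1]1` the ring has six atoms, five carbons and one oxygen, and it carries a methyl group and a carbonyl oxygen. The methyl group stands on C8. C5 is bonded to the carbonyl carbon, and C1 is bonded to the ring oxygen. C3 stands between C5 and C8, and C1 is joined to C8. In `[CH:6]#[C:2]C1CC1` the triple bond joins C2 and C6; C2 carries the cyclopropyl group and C6 carries a hydrogen.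

Now read the labels on the right side. C2 is bonded to C5, C6 is bonded to C1, and the ester group bridges C5 and C1. Nothing is drawn as a broken bond, though other bonds of the ring are redrawn. C3-C8 rises to a double bond. C5-C3 drops to a single bond, and so does C8-C1. C2-C6, a triple bond on the left, stands as a double bond on the right.

That leaves you with the path to walk, from the left of the arrow to the right. First, the conventions. Barriers are counted from the complex of the two partners; unless something else is named they are given in electronic energy, in the gas phase, at B3LYP-D3(BJ)/def2-SVP. By bond order is meant the Wiberg bond order in the IAO basis.

Put your eye on the four atoms C5, C2, C1 and C6, and read the two distances between them: at 1% of the stretch of the path in which the bonds change the electronic energy at B3LYP-D3(BJ)/def2-SVP in the gas phase is 13.7 kcal/mol above the complex of the two partners, with C5-C2 at 2.79 Å (bond order 0.04), C1-C6 at 2.52 Å (0.07).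

Where does the transition state lie? The transition state lies at 35% of the stretch of the path in which the bonds change. How high does that saddle point stand? The calculation gives a barrier of 25.0 kcal/mol in electronic energy above the complex of the two partners at B3LYP-D3(BJ)/def2-SVP in the gas phase. Beside it stands a barrier of 28.1 kcal/mol in electronic energy above the complex of the two partners at ωB97M-V/def2-TZVP//B3LYP-D3(BJ)/def2-SVP in the gas phase.

How far have C1-C6 and C5-C2 come by then? The two forming bonds have made 33% of their change in bond order at the transition state, on average: by that measure (under 40% early, over 60% late) it is early; where it lies on the way, in per cent of the stretch, is another measure. Which of the two new bonds has come further? C1-C6 is further along than C5-C2 at the transition state. Do the two bonds change together or one after the other? Along the path C5-C2 lags behind C1-C6. In figures along the stretch, C1-C6 reaches half of its change at 39% of the stretch of the path in which the bonds change, and C5-C2 reaches half of its change at 58% of that stretch. The path runs in one stage.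

Now pass the saddle point and look at the same two bonds, C5-C2 and C1-C6: at 97% of the stretch of the path in which the bonds change the electronic energy at B3LYP-D3(BJ)/def2-SVP in the gas phase is 18.1 kcal/mol below the complex of the two partners, with C5-C2 at 1.70 Å (bond order 0.87), C1-C6 at 1.55 Å (0.97). The point at 97% of that stretch is not the path's end: its energy stands 13.4 kcal/mol above the minimum at the product end of the path. Over the whole step, the calculation finds a reaction energy in electronic energy between the minima at the two ends of the path at B3LYP-D3(BJ)/def2-SVP in the gas phase that comes to -31.5 kcal/mol.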